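Let us put the step on the board: `C[c:2]1o[c:4](C)[cH:8][cH:3]1.COC[CH:1]=[S:5]>>COC[C@H:1]1[C@:2]2(C)O[C@@:4](C)([CH:8]=[CH:3]2)[S:5]1`. In the five-membered ring on the left, the ring oxygen joins C2 and C4, and each of these two carbons carries a methyl group. C3 and C8 lie between them and carry hydrogen. In the second molecule, C1 is double-bonded to S5 and carries one hydrogen and the methoxymethyl group. Two bonds form, C2-C1 and C4-S5. C1-S5 drops to a single bond, and in the drawn product C3-C8 is the double bond of the new bridge.

As drawn, from left to right, this step is a hetero-Diels-Alder reaction of a diene with a thiocarbonyl compound.

We have three questions for this saddle point. How high is it? Does that height stay put when we change the kind of energy? And from which zero do we count?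

Let us fix our convention: the setting, unless another is named: electronic energy, ωB97M-V/def2-TZVP//B3LYP-D3(BJ)/def2-SVP, the gas phase, with a barrier measured from the separated molecules. For the bare climb, the calculation gives a 3.7 kcal/mol barrier in electronic energy above the separated molecules at ωB97M-V/def2-TZVP//B3LYP-D3(BJ)/def2-SVP in the gas phase.

Now we walk along the kinds of energy, one at a time. Our first stop has a 5.3 kcal/mol barrier in electronic energy with zero-point energy above the separated molecules at ωB97M-V/def2-TZVP//B3LYP-D3(BJ)/def2-SVP in the gas phase. The second stop brings a 4.6 kcal/mol barrier in enthalpy above the separated molecules at ωB97M-V/def2-TZVP//B3LYP-D3(BJ)/def2-SVP in the gas phase. Our third stop shows an 18.9 kcal/mol barrier in free energy (harmonic, 1 atm) above the separated molecules at ωB97M-V/def2-TZVP//B3LYP-D3(BJ)/def2-SVP in the gas phase. For the low modes, we write down a 19.1 kcal/mol barrier in free energy (low modes after Grimme, 1 atm) above the separated molecules at ωB97M-V/def2-TZVP//B3LYP-D3(BJ)/def2-SVP in the gas phase.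

One term remains to be pinned down. A standard state for a free energy of dissolved species is the fixed concentration at which each of them is counted. On that footing, we find a 17.0 kcal/mol barrier in free energy (harmonic, 1 M) above the separated molecules at ωB97M-V/def2-TZVP//B3LYP-D3(BJ)/def2-SVP in the gas phase. With the low modes treated as before, the entry is a 17.2 kcal/mol barrier in free energy (low modes after Grimme, 1 M) above the separated molecules at ωB97M-V/def2-TZVP//B3LYP-D3(BJ)/def2-SVP in the gas phase.

Now for the zero. Two partners give us a second one. From that second zero, the calculation arrives at a 9.7 kcal/mol barrier in electronic energy above the complex of the two partners at ωB97M-V/def2-TZVP//B3LYP-D3(BJ)/def2-SVP in the gas phase. The same saddle point also carries a 12.9 kcal/mol barrier in free energy (harmonic, 1 M) above the complex of the two partners at ωB97M-V/def2-TZVP//B3LYP-D3(BJ)/def2-SVP in the gas phase.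

How far apart do the two zeros lie? Counted from the complex of the two partners the barrier in electronic energy at B3LYP-D3(BJ)/def2-SVP in the gas phase is 9.3 kcal/mol higher than counted from the separated molecules. Keep basis-set superposition in mind: with a double-zeta basis, partners that sit close use each other's basis functions, so the complex and the saddle point both come out a few kcal/mol too low relative to the separated molecules.

Where does the step lead? The path has a reaction energy of -6.5 kcal/mol in electronic energy between the minima at the two ends of the path at B3LYP-D3(BJ)/def2-SVP in the gas phase. It also has a reaction energy of -13.5 kcal/mol in electronic energy between the minima at the two ends of the path at ωB97M-V/def2-TZVP//B3LYP-D3(BJ)/def2-SVP in the gas phase.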